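`c1ccc([C:1]2(c3ccccc3)[N:4]=[N:7][CH2:2][S:6]2)cc1`

The reactant is a five-membered ring of one sulfur atom, two carbon atoms and two nitrogen atoms. C1 carries two phenyl groups and is bonded to S6 and N4. C2 is a methylene group that links S6 to N7, and N4 and N7 are joined by a double bond. The step as drawn is `c1ccc([C:1]2(c3ccccc3)[N:4]=[N:7][CH2:2][S:6]2)cc1>>c1ccc([C-:1](c2ccccc2)[S+:6]=[CH2:2])cc1.[N:4]#[N:7]`. Two bonds break, C2-N7 and N4-C1, and N7-N4 rises to a triple bond. On the right-hand side, C1 bears a formal negative charge, S6 bears a formal positive charge, and C2-S6 is drawn as a double bond.

The step drawn here, read from left to right, is a loss of dinitrogen from a 2,5-dihydro-1,3,4-thiadiazole to a reactive thiocarbonyl ylide, which goes on to a thiirane in the Barton-Kellogg olefination.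

From the structures one would expect the two phenyl groups on C1 to matter most. The forecaster reasoned that they should spread the negative charge developing on C1 as N4-C1 stretches. The forecaster reasoned that the sulfur lone pairs should support the positive end at C2. The ring should then be fragile on mild warming. For the balance of the step, the forecaster reasoned that the two lost carbon-nitrogen single bonds would be outweighed by the very strong nitrogen-nitrogen triple bond and a new sulfur-carbon pi interaction. The ylide was thought to remain a high-energy dipole, so the forecaster expected a clearly downhill step of moderate size.

The first energy needed is the climb to the saddle point. The level is ωB97M-V/def2-TZVP//B3LYP-D3(BJ)/def2-SVP in the gas phase and the energies are given in electronic energy, unless something else is named; a barrier is counted from the reactant at its lowest located minimum. The calculation gives a barrier of 24.9 kcal/mol in electronic energy above the reactant at its lowest located minimum at ωB97M-V/def2-TZVP//B3LYP-D3(BJ)/def2-SVP in the gas phase. The blind forecast of 24.0 kcal/mol for the barrier in electronic energy above the reactant at its lowest located minimum at ωB97M-V/def2-TZVP//B3LYP-D3(BJ)/def2-SVP in the gas phase was 0.9 kcal/mol too low, which counts as a hit.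

Corrections to that number come in turn. The first brings a barrier of 22.6 kcal/mol in electronic energy with zero-point energy above the reactant at its lowest located minimum at ωB97M-V/def2-TZVP//B3LYP-D3(BJ)/def2-SVP in the gas phase. Next comes a barrier of 22.9 kcal/mol in enthalpy above the reactant at its lowest located minimum at ωB97M-V/def2-TZVP//B3LYP-D3(BJ)/def2-SVP in the gas phase. The free energy of activation is the difference in Gibbs free energy between the saddle point and the reactant, the quantity that enters a rate constant. For this saddle point the calculation arrives at a barrier of 22.8 kcal/mol in free energy (harmonic, 1 atm) above the reactant at its lowest located minimum at ωB97M-V/def2-TZVP//B3LYP-D3(BJ)/def2-SVP in the gas phase. The other standard state stands at a barrier of 22.8 kcal/mol in free energy (harmonic, 1 M) above the reactant at its lowest located minimum at ωB97M-V/def2-TZVP//B3LYP-D3(BJ)/def2-SVP in the gas phase. The treatment of the low modes then enters, with a barrier of 22.4 kcal/mol in free energy (low modes after Grimme, 1 atm) above the reactant at its lowest located minimum at ωB97M-V/def2-TZVP//B3LYP-D3(BJ)/def2-SVP in the gas phase and a barrier of 22.4 kcal/mol in free energy (low modes after Grimme, 1 M) above the reactant at its lowest located minimum at ωB97M-V/def2-TZVP//B3LYP-D3(BJ)/def2-SVP in the gas phase.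

The same structures can also be taken to other levels of theory. On the geometries optimised at B3LYP-D3(BJ)/def2-SVP, the saddle point's and those of the minima on both sides, the barrier in electronic energy above the reactant at its lowest located minimum in the gas phase comes to 19.6 kcal/mol at B3LYP-D3(BJ)/def2-SVP, 19.4 kcal/mol at B3LYP-D3(BJ)/6-31G(d), 26.0 kcal/mol at M06-2X/6-31G(d) and 24.9 kcal/mol at ωB97M-V/def2-TZVP. Two of these numbers can be set against the level on which the geometries were optimised. In electronic energy in the gas phase, the change from B3LYP-D3(BJ)/def2-SVP to B3LYP-D3(BJ)/6-31G(d)//B3LYP-D3(BJ)/def2-SVP moves the barrier, counted from the reactant at its lowest located minimum, by 0.2 kcal/mol, which counts as about the same. In electronic energy in the gas phase, the change from B3LYP-D3(BJ)/def2-SVP to M06-2X/6-31G(d)//B3LYP-D3(BJ)/def2-SVP raises the barrier, counted from the reactant at its lowest located minimum, by 6.4 kcal/mol.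

The step leads to the ylide and dinitrogen. The path ends with a reaction energy in electronic energy between the minima at the two ends of the path at ωB97M-V/def2-TZVP//B3LYP-D3(BJ)/def2-SVP in the gas phase that comes to -1.7 kcal/mol. The geometry's own method has a reaction energy in electronic energy between the minima at the two ends of the path at B3LYP-D3(BJ)/def2-SVP in the gas phase that comes to -0.5 kcal/mol. The step closes with a reaction energy in electronic energy between the separate, relaxed molecules of the two sides at ωB97M-V/def2-TZVP//B3LYP-D3(BJ)/def2-SVP in the gas phase that comes to 0.6 kcal/mol. The blind forecast of -14.0 kcal/mol for the reaction energy in electronic energy between the separate, relaxed molecules of the two sides at ωB97M-V/def2-TZVP//B3LYP-D3(BJ)/def2-SVP in the gas phase was 14.6 kcal/mol too low.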